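`FC(F)(F)C(F)(F)[C@@H]1C[C@@H:9]2[CH:8]=[N:7][C@H:6]1[N:4]=[N:1]2>>FC(F)(F)C(F)(F)[C@@H]1C[CH:9]=[CH:8][N:7]=[CH:6]1.[N:1]#[N:4]`

`C1C[C@H:6]2[N:4]=[N:1][C@@H:9]1[CH:8]=[N:7]2>>C1C[CH:6]=[N:7][CH:8]=[CH:9]1.[N:1]#[N:4]`

As drawn, from left to right, either reaction is a retro-Diels-Alder loss of dinitrogen from the bridged adduct of an azine and an alkene or allene.

The single change between the pentafluoroethyl member and the hydrogen member is one substituent on the two-carbon bridge: where the hydrogen member has a hydrogen atom, the pentafluoroethyl member has a pentafluoroethyl group. Apart from that, the two starting materials share one skeleton. It is a compact cage with two bridgehead carbons, C6 and C9, joined by three bridges of two atoms each. One bridge is the azo unit, N1 and N4, with N1 on C9 and N4 on C6. The second is the imine unit, with C8 on C9 and N7 on C6. The third is a pair of unlabelled carbons. Every ring in the cage has six atoms.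

In both members, C9-N1 breaks and N4-C6 breaks. No bond forms between atoms that were apart in the starting material. The remaining bonds of the reacting ring change as drawn: N1-N4 becomes the triple bond of dinitrogen, C9-C8 rises to a double bond, C6-N7 rises to a double bond, and N7-C8 drops to a single bond.

The pentafluoroethyl group stands on the unlabelled bridge carbon bonded to C6. It is therefore next to a carbon whose bond to nitrogen breaks, and it sits on neither bridgehead itself. The other bridge carbon, bonded to C9, is a plain methylene in both members.

The products are dinitrogen, made of N1 and N4, and a six-membered ring with N7 as its one nitrogen. That ring bears the pentafluoroethyl group in the pentafluoroethyl member and no substituent in the hydrogen member.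

Gaps of 1.0 kcal/mol or less are left uncalled; the numbers compared are electronic energies in the gas phase; no structure is optimised anew for either level: the geometries are those of B3LYP-D3(BJ)/def2-SVP; the two barriers have the same kind of zero: the reactant at its lowest located minimum.

The pentafluoroethyl member comes to a barrier of 9.0 kcal/mol at B3LYP/def2-SVP, the hydrogen member to one of 7.5 kcal/mol, a gap of 1.5 kcal/mol with the hydrogen member as the lower.

The barriers at B3LYP-D3(BJ)/def2-SVP are 8.7 kcal/mol for the pentafluoroethyl member and 7.7 kcal/mol for the hydrogen member: the two lie 1.0 kcal/mol apart, too close to call.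

From B3LYP/def2-SVP to B3LYP-D3(BJ)/def2-SVP the pentafluoroethyl member's barrier moves by -0.3 kcal/mol and the hydrogen member's by +0.2 kcal/mol; with its sign, as the hydrogen member's barrier less the pentafluoroethyl member's, the gap reads -1.5 kcal/mol and then -1.0 kcal/mol: a move of 0.5 kcal/mol.

With 416 pairs of 385 reactions of this class counted, a single barrier moves by a median of 0.3 kcal/mol, the gap of a pair by a median of 0.1 kcal/mol, signs left aside; eight of ten gaps stay within 0.3 kcal/mol; of the 70 pairs whose gap is called at B3LYP/def2-SVP, the order at B3LYP-D3(BJ)/def2-SVP is the same in 51, the reverse in none and too close to call in 19; this pair is among those counted.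

When a further pair of the class is taken up, the gap at B3LYP-D3(BJ)/def2-SVP is usually found within 0.3 kcal/mol of the gap at B3LYP/def2-SVP; a barrier by itself moves by 0.3 kcal/mol in the median, at least twice as far as a gap (0.1 kcal/mol); the 0.3 kcal/mol comes from the spread of the gaps' moves and says nothing of the error of either level.

Worked on this pair: a move of 0.5 kcal/mol, beyond the allowance of 0.3 kcal/mol; the hydrogen member has the lower barrier at B3LYP/def2-SVP; at B3LYP-D3(BJ)/def2-SVP the two are too close to call.

How often such an estimate holds was counted on some computed cases of the class; for further cases it may hold less often.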